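The ring of atoms in which the bonds change at the saddle point has six members, in the step `C[C@@:7](c1ccc(F)cc1)([CH3:6])[O:1][CH:3]=[O:4]>>C[C:7](c1ccc(F)cc1)=[CH2:6].[O:1]=[CH:3][OH:4]`. The step drawn here, read from left to right, is an ester pyrolysis (syn elimination of an acid from a carboxylic or carbonic ester).

The reactant, `C[C:7]([CH3:6])([O:1][CH:3]=[O:4])c1ccc(F)cc1`, is the formate ester of a tertiary alcohol and carries no formal charge. Its tertiary carbon, C7, bears four groups: the ester oxygen O1, a para-fluorophenyl group, an unlabelled methyl group and the methyl carbon C6. C6 and C7 are joined by a single bond. One of the three hydrogens on C6 is called H6 here. O1 links C7 to the formyl carbon C3, which bears one hydrogen and is joined to the second oxygen, O4, by a double bond. H6 and O4 share no bond in the reactant, and they are the two ends that meet to complete the ring at the saddle point. Read around that ring, the atoms run H6, C6, C7, O1, C3, O4, and then back to H6.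

Two bonds break: the C6-H6 bond and the C7-O1 bond. One bond forms, H6-O4. C6-C7 rises to a double bond. O1-C3 rises to a double bond, and C3-O4 drops to a single bond. C3 is bonded to both oxygens on each side of the equation. The para-fluorophenyl group, the unlabelled methyl group and the hydrogen on C3 lie outside the ring of reacting atoms at the saddle point and appear unchanged in the products. The products are `[CH2:6]=[C:7](C)c1ccc(F)cc1`, an alkene with a terminal methylene at C6, and `[O:1]=[CH:3][OH:4]`, formic acid, whose carbonyl oxygen is O1 and whose hydroxyl oxygen is O4, bearing H6.

In this class one molecule passes through the saddle point; level, geometries and harmonic frequencies: B3LYP-D3(BJ)/def2-SVP, gas phase; both barriers count from the reactant at its lowest located minimum. Vibrations keep half a quantum each even at absolute zero: the zero-point energy; its change on the way to the saddle point goes into the barrier. The barrier goes from 37.4 kcal/mol in electronic energy to 33.2 kcal/mol with zero-point energy: by -4.2 kcal/mol. 208 reactions of the class are counted: their median correction is -4.7 kcal/mol, and four of five run from -5.1 kcal/mol to -4.2 kcal/mol. A margin of 0.5 kcal/mol around the electronic barrier less 4.7 kcal/mol took in at least four in five of these reactions: keep it for a further reaction. What the median correction gives here, 32.7 kcal/mol, misses the computed 33.2 kcal/mol by 0.5 kcal/mol: inside the margin.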